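`N#C[C:9]1=[CH:4]C[CH:3]=[CH:1]1.FC(F)(F)[CH:5]=[O:7]>>N#C[C:9]1=[CH:1][C@@H:3]2C[C@H:4]1[O:7][C@H:5]2C(F)(F)F`

`N#C[C:9]1=[CH:4]C[CH:3]=[CH:1]1.C[CH:5]=[O:7]>>C[C@@H:5]1[C@@H:3]2C[C@@H:4]([C:9](C#N)=[CH:1]2)[O:7]1`

One class holds both reactions shown: taken from left to right as drawn, either one is a hetero-Diels-Alder reaction of a diene with a heterodienophile.

The trifluoromethyl member and the methyl member share one left-hand molecule, a cyclopentadiene ring of five carbons with a cyano group on C9; its two ring double bonds join C9 to C4 and C1 to C3, and a single bond joins C1 to C9. Beside it stands an aldehyde in each member, with C5 doubly bonded to O7. The right-hand side of each member is a single bridged bicyclic molecule. C3-C5 forms and C4-O7 forms, so the carbon and oxygen of the aldehyde link the two ends of the diene unit, and a ring of six atoms closes through C1, C3, C5, O7, C4 and C9. The methylene carbon of the original ring now bridges C3 and C4. C3-C1 drops to a single bond, C9-C4 drops to a single bond, and C5-O7 drops to a single bond. C1-C9 rises to a double bond. The one group changed is the substituent on C5: trifluoromethyl in the trifluoromethyl member, methyl in the methyl member. On each side it sits directly on C5, an atom whose bonds change: on the left C5 is the aldehyde carbon, and on the right it carries the new bond to C3 and a single bond to O7.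

The same structures, those optimised in the gas phase, are used in both media; one definition serves both members: right-hand side less left-hand side, taken between the separate, relaxed molecules of the two sides; what is compared throughout is the electronic reaction energy at B3LYP-D3(BJ)/def2-SVP; lower means more negative or less positive, and a lower member is named only where the two differ by more than 1.0 kcal/mol. For the reaction energy in the gas phase the calculation returns -18.6 kcal/mol for the trifluoromethyl member and -9.4 kcal/mol for the methyl member, so that the trifluoromethyl member lies 9.2 kcal/mol lower. In a conductor-like polarizable continuum model of acetonitrile the trifluoromethyl member shows a reaction energy of -17.5 kcal/mol, the methyl member one of -7.1 kcal/mol; the two differ by 10.4 kcal/mol, with the trifluoromethyl member the lower. The difference, the methyl member's reaction energy less the trifluoromethyl member's, is what a formal exchange would cost or give: the methyl member's reaction forwards together with the trifluoromethyl member's backwards. On going from the gas phase to the conductor-like model of acetonitrile the reaction energy of the trifluoromethyl member shifts by +1.1 kcal/mol, the one of the methyl member by +2.3 kcal/mol: the difference goes from +9.2 kcal/mol to +10.4 kcal/mol, a change of 1.2 kcal/mol. In this class, where 479 pairs of 470 reactions are counted, 0.6 kcal/mol is the median size of a difference's change, 2.1 kcal/mol that of a reaction energy's shift; in eight pairs out of ten the change is 1.3 kcal/mol or less; for the 337 pairs that can be ranked in the gas phase, the ranking in the conductor-like model of acetonitrile is the same in 318, reversed in 1 and too close to call in 18; this pair was itself counted. If a further pair from the class is to be judged, no correction is applied: the difference in the gas phase is taken over in the conductor-like model of acetonitrile, and eight times out of ten that misses by 1.3 kcal/mol or less; of the 337 ranked pairs the ranking survives in 318; the 0.6 kcal/mol of a difference compares with 2.1 kcal/mol for a reaction energy on its own: at least double; the counts compare one setting with the other and give no verdict on the continuum model. Carried over unchanged, this pair's difference would be off by 1.2 kcal/mol, within the 1.3 kcal/mol allowed; and the trifluoromethyl member keeps the lower reaction energy from the gas phase to the conductor-like model of acetonitrile.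

How often such an estimate holds was counted on some computed cases of the class; for further cases it may hold less often.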